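`Clc1ccc([C:9]2=[C:7](Cl)[C:2](=[O:10])[C:3](=[O:1])[O:6]2)cc1`

The bonds that have to be broken are O6-C3 and C3-C2, read from this reaction: `Clc1ccc([C:9]2=[C:7](Cl)[C:2](=[O:10])[C:3](=[O:1])[O:6]2)cc1>>[O+:1]#[C-:3].Clc1ccc([C:9](=[O:6])[C:7](Cl)=[C:2]=[O:10])cc1`. As drawn, from left to right, this step is a loss of carbon monoxide from a furan-2,3-dione to an alpha-oxoketene.

The reactant is a single five-membered ring of one oxygen and four carbons. Going round it from the ring oxygen, O6 is joined to C3 and to C9. C3 carries O1 as a carbonyl oxygen and is bonded to C2. C2 carries O10 as a second carbonyl oxygen and is bonded to C7. C7 bears a chlorine atom and has a double bond to C9. C9 bears the para-chlorophenyl group and closes the ring through O6. The two carbonyl carbons, C3 and C2, are neighbours, and no ring atom carries a hydrogen.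

Two bonds break: O6-C3 and C3-C2. The remaining changes lie between atoms that are already joined. C3 departs with O1 as a two-atom molecule, and C3-O1 is drawn there as a triple bond, with a formal negative charge on C3 and a formal positive charge on O1. The second product is an open chain. O6-C9 rises to a double bond, which makes C9 a ketone carbon bearing the para-chlorophenyl group. C7-C9 drops to a single bond, and C2-C7 rises to a double bond. C2 now has two double bonds, one to C7 and one to O10, and bears nothing else. C7 keeps its chlorine atom.

Both barriers count from the reactant at its lowest located minimum, at B3LYP-D3(BJ)/def2-SVP in the gas phase, with geometries and harmonic frequencies of that level; in this class one molecule passes through the saddle point. The energy that vibrations keep at absolute zero, the zero-point energy, differs between starting point and saddle point: that difference is added. 35.3 kcal/mol in electronic energy, 32.3 kcal/mol with zero-point energy: a correction of -3.0 kcal/mol. 313 reactions counted for the class: a median correction of -2.8 kcal/mol, four in five between -3.0 kcal/mol and -2.5 kcal/mol. Among these reactions a correction of -2.8 kcal/mol brought the electronic barrier to the one with zero-point energy, within a margin of 0.3 kcal/mol, in at least four cases in five. Here: 35.3 kcal/mol less 2.8 kcal/mol leaves 32.5 kcal/mol, against 32.3 kcal/mol computed: 0.2 kcal/mol apart, inside the margin.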